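`COC(=O)[C@:4]12[C@H]([N+](=O)[O-])[C@H](C)[C@H:5]([CH:3]=[CH:6]1)[O:2][C:9]2=O`

Two bonds have to break in this step, C4-C9 and C5-O2, and no new bond joins atoms that were apart: `COC(=O)[C@:4]12[C@H]([N+](=O)[O-])[C@H](C)[C@H:5]([CH:3]=[CH:6]1)[O:2][C:9]2=O>>COC(=O)[C:4]1=[CH:6][CH:3]=[CH:5][C@@H](C)[C@H]1[N+](=O)[O-].O=[C:9]=[O:2]`. The step drawn here, read from left to right, is a retro-Diels-Alder loss of carbon dioxide from the bicyclic adduct of a 2-pyrone and an alkene.

Read the reactant from its labels. C4 and C5 are the two bridgeheads of a bicycle, and three bridges of two atoms each run between them. One bridge is C6 and C3, joined by a double bond, with C6 on C4 and C3 on C5. The second is the lactone: C9 carries the carbonyl oxygen, sits on C4, and reaches C5 through the ring oxygen O2. The third is a pair of saturated carbons, the one on C4 bearing the nitro group and the one on C5 bearing the methyl group. C4 also carries the ester group, and that group stays on C4 in the product.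

C9 and O2 leave as `O=[C:9]=[O:2]`, and O2-C9 rises to a double bond. In the ring, C4-C6 rises to a double bond, C3-C5 rises to a double bond, and C6-C3 drops to a single bond. What stays behind is `COC(=O)C1=CC=C[C@@H](C)[C@H]1[N+](=O)[O-]`, a ring of six carbons.

What the drawing leaves open is how C4-C9 and C5-O2 give way along the path, and what that costs. In what comes, barriers are counted from the minimum at the reactant end of the path; unless something else is named they are given in electronic energy, in the gas phase, at B3LYP-D3(BJ)/def2-SVP. Likewise, bond orders are Wiberg bond orders in the IAO basis.

The atoms to watch are C4 and C9, and C5 and O2. 5% into the stretch of the path in which the bonds change, the electronic energy at B3LYP-D3(BJ)/def2-SVP in the gas phase stands at 8.4 kcal/mol above the minimum at the reactant end of the path; C4-C9 is 1.57 Å long (bond order 0.86), C5-O2 is 1.64 Å long (0.79).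

Do C4-C9 and C5-O2 go together, or one after the other? Along the path C5-O2 changes before C4-C9. C5-O2 reaches half of its change at 38% of the stretch of the path in which the bonds change, and C4-C9 reaches half of its change at 56% of that stretch. Along the path the bonds change in one stage.

Where does the transition state lie on this stretch? The transition state comes at 49% of the stretch of the path in which the bonds change. What are the lengths of C4-C9 and C5-O2 there? 49% into the stretch of the path in which the bonds change, the electronic energy at B3LYP-D3(BJ)/def2-SVP in the gas phase stands at 28.3 kcal/mol above the minimum at the reactant end of the path; C4-C9 is 1.85 Å long (bond order 0.53), C5-O2 is 2.12 Å long (0.29).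

Which of the two breaking bonds has come further at that point? At the transition state, C4-C9 is less advanced than C5-O2. And where does that put the transition state by bond order? The two breaking bonds have made 54% of their change in bond order at the transition state, on average: by that measure (under 40% early, over 60% late) it is central; where it lies on the way, in per cent of the stretch, is another measure.

How high is the climb? The calculation gives a barrier in electronic energy above the minimum at the reactant end of the path at B3LYP-D3(BJ)/def2-SVP in the gas phase that comes to 28.3 kcal/mol. Beside it stands a barrier in electronic energy above the minimum at the reactant end of the path at ωB97M-V/def2-TZVP//B3LYP-D3(BJ)/def2-SVP in the gas phase that comes to 35.1 kcal/mol.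

Past the transition state, look again at C4-C9 and C5-O2. 99% into the stretch of the path in which the bonds change, the electronic energy at B3LYP-D3(BJ)/def2-SVP in the gas phase stands at 7.7 kcal/mol above the minimum at the reactant end of the path; C4-C9 is 2.42 Å long (bond order 0.07), C5-O2 is 2.47 Å long (0.02). At 99% of that stretch the path is not yet at its end: the energy there lies 23.1 kcal/mol above the minimum at the product end of the path. The step as drawn has a -15.4 kcal/mol reaction energy in electronic energy between the minima at the two ends of the path at B3LYP-D3(BJ)/def2-SVP in the gas phase.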